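`C/[CH:8]=[N:7]\N.C[N:2](C)[C:6]#N`

Two bonds have to form, N2-C8 and C6-N7, and one has to break, N2-C6: the dimethylamino nitrogen N2 of `C[N:2](C)[C:6]#N` gives up its cyano carbon C6 to the imine nitrogen N7 and takes the imine carbon C8 in exchange. The drawn double bond C8-N7 drops to a single bond. The reacting atoms N2, C6, N7 and C8 form a ring of four atoms at the transition state. Written out for the amino member, the step is `C/[CH:8]=[N:7]\N.C[N:2](C)[C:6]#N>>C[C@@H:8]([N:7](N)[C:6]#N)[N:2](C)C`.

The two reactions of this case differ in one group only, the one that N7 carries. In the amino member the imine partner is `C/[CH:8]=[N:7]\N`; in the methyl member it is `C/[CH:8]=[N:7]\C`. The varied group stands directly on an atom that gains a bond, and next to C8. What does the exchange of methyl for amino do to the barrier? Which of the changing bonds responds at the saddle point, and does the charge on N7 respond?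

A convention comes before any energy: unless something else is named, an energy here is an electronic energy at B3LYP-D3/TZVP in the gas phase, and a barrier is counted from the separate reactants, each as the data set optimised it on its own. The energies are the RGD1 data set's own, at B3LYP-D3/TZVP; the set assigned each saddle point to its reaction with a trained classifier and reports no path followed from any of them at a DFT level; bond orders and charges are ours, at B3LYP-D3(BJ)/def2-SVP on the data set's geometries. On the barrier the computed result is that going from the methyl member to the amino member raises the barrier in electronic energy at B3LYP-D3/TZVP in the gas phase (above the separate reactants, each as the data set optimised it on its own) by 5.0 kcal/mol, from 46.5 kcal/mol to 51.5 kcal/mol.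

Now the two saddle points, side by side. For what is said of bonds and charges, charges are IAO charges and bond orders are Wiberg bond orders in the IAO basis, at B3LYP-D3(BJ)/def2-SVP on the data set's geometries. The group stands on N7. The bond to ask about here is C6-N7, set beside N2-C6. In the amino case, at the transition state of the amino member, N2-C6 is less advanced than C6-N7. The methyl case has its own statement on this pair: C6-N7 is further along than N2-C6 at the transition state of the methyl member. For the two new bonds of the methyl member the calculation finds that at the transition state of the methyl member, C6-N7 is further along than N2-C8. As to where each saddle point lies between its two sides, the transition state is central in both members.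

How do the members compare bond by bond and atom by atom? Over a list of quantities, the two members are about the same in the share of its change in bond order that N2-C8 has made, the share of its change in bond order that C6-N7 has made, the share of its change in bond order that N2-C6 has made, the charge on C8, the charge on C6 and the charge on N2, all at the transition state. The atom that bears the varied group is treated apart from that list: the charge on N7 at the transition state of the amino member, -0.20 e, is more positive than that at the transition state of the methyl member, -0.24 e.

There remains the product side, `C[C@H](N(C)C)N(N)C#N` for the amino member and `C[C@H](N(C)C)N(C)C#N` for the methyl member. For these, the reaction energy in electronic energy at B3LYP-D3/TZVP in the gas phase (between the molecules of the two sides, each as the data set optimised it on its own) for the amino member, -5.2 kcal/mol, is higher than that for the methyl member, -14.9 kcal/mol.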